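`CN(C)[CH2:5][CH2:9][N+:8](C)(C)[O-:3]`

I take this one step at a time. The forecaster pictured O3 reaching back along the chain to pluck H5 from C5. It reasoned that the bond from C9 to N8 would loosen in the same motion, and that a double bond would grow between C5 and C9.

I check that against the drawing before I go on. The reactant is `CN(C)[CH2:5][CH2:9][N+:8](C)(C)[O-:3]`. O3 is bonded to N8 and carries the formal negative charge. N8 carries the formal positive charge and two methyl groups. N8 is joined to C9, and C9 is joined to C5. C5 bears the dimethylamino group and H5. The products are `[CH2:9]=[CH:5]N(C)C` and `C[N:8](C)[OH:3]`. So H5-O3 forms, H5-C5 breaks and C9-N8 breaks. C5-C9 rises to a double bond. That much I can commit to from the structures alone.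

Next comes the height of the barrier. The forecaster reasoned that the dimethylamino group on C5 would be awkward at the transition state. It expected the departing hydrogen to leave some negative character on C5. A nitrogen lone pair next door would repel that. The forecaster argued that the same lone pair could also begin to conjugate with the forming double bond. That stabilization should grow as the transition state took shape. The forecaster judged N8 with its two methyl groups a normal leaving fragment. It concluded that the barrier would stay in the ordinary range for this kind of elimination, and that it would not rise sharply. The forecaster guessed one figure for the barrier from that balance.

The geometry is my next stop. The forecaster expected a stretched H5-C5 bond at the transition state. It expected a lengthened C9-N8 bond there as well. It reasoned that hydrogen transfer would be well along. It assumed that the carbon-nitrogen bond would still be partly intact, and that the double bond would be only partly formed. It concluded that the transition state would be central.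

Now I turn to the calculation, one question at a time. I fix the ground for the energies first. Unless something else is named, an energy here is an electronic energy at M06-2X/def2-TZVP on geometries from B3LYP-D3(BJ)/def2-SVP in the gas phase, and a barrier is counted from the minimum at the reactant end of the path. I settle the shape of the route next. The path runs in one stage.

How high is the climb? Keeping the structures of the saddle point and of the minima on both sides as B3LYP-D3(BJ)/def2-SVP gave them, the barrier in electronic energy above the minimum at the reactant end of the path in the gas phase is 20.1 kcal/mol at B3LYP-D3(BJ)/def2-SVP, 21.1 kcal/mol at PBE0-D3(BJ)/def2-SVP, 24.2 kcal/mol at PBE0-D3(BJ)/def2-TZVP, 27.9 kcal/mol at ωB97M-V/def2-TZVP and 28.4 kcal/mol at M06-2X/def2-TZVP. The blind forecast of 29.0 kcal/mol for the barrier in electronic energy above the minimum at the reactant end of the path at M06-2X/def2-TZVP//B3LYP-D3(BJ)/def2-SVP in the gas phase was 0.6 kcal/mol too high, which counts as a hit. The step as a whole comes with a -5.9 kcal/mol reaction energy in electronic energy between the minima at the two ends of the path at M06-2X/def2-TZVP//B3LYP-D3(BJ)/def2-SVP in the gas phase.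

I move on to the bond that loses its hydrogen. The optimised structures have H5-C5 at 1.10 Å at the reactant end of the path and H5-C5 at 1.37 Å at the transition state. The forecast of 1.35 Å for H5-C5 was 0.02 Å too short, which counts as a hit.

The bond to the nitrogen is my next question. Along the path I find C9-N8 at 1.53 Å at the reactant end of the path and C9-N8 at 2.05 Å at the transition state. The forecast of 2.05 Å for C9-N8 was exactly right, which counts as a hit.

Then the oxygen end of the hydrogen transfer. The computed path has H5-O3 at 1.24 Å and H5-O3 at 0.98 Å at the product end of the path. Along the path H5-O3 and H5-C5 change together.

I need a yardstick for the last question. By bond order is meant the Wiberg bond order in the IAO basis, by charge the IAO charge, at B3LYP-D3(BJ)/def2-SVP. How far has each bond come? The saddle point has H5-O3 with a bond order of 0.44 at the transition state. The bond order of H5-C5 at the transition state, 0.44, and that of C9-N8, 0.41, are about the same. The carbon chain shows C5-C9 with a bond order of 1.37 at the transition state. On average the three forming and breaking bonds stand at 53% of their change in bond order, with a synchronicity of 0.99 at the transition state. H5-O3, H5-C5 and C9-N8 are about equally far along at the transition state.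

That leaves the look of the saddle point. The blind forecast that the transition state would be central holds: the transition state is central.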